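`c1cnc[c:3]([C:8](=[O:6])[N-:2][Br:1])c1`

I start with what is drawn. C3 is a carbon of a pyridine ring, and it carries the carbonyl carbon C8. C8 holds O6 and N2. N2 carries Br1 and the formal negative charge. So the anionic nitrogen is bonded to the carbonyl carbon and to the bromine. I write the step down before I do anything else: `c1cnc[c:3]([C:8](=[O:6])[N-:2][Br:1])c1>>c1cnc[c:3]([N:2]=[C:8]=[O:6])c1.[Br-:1]`.

As drawn, from left to right, this step is a Hofmann rearrangement of an N-haloamide anion to an isocyanate and a halide ion.

Now I read the changes off the two sides. C3-N2 forms. C3-C8 breaks. N2-Br1 breaks. C8-N2 rises to a double bond. So the ring moves from carbon to nitrogen, and bromine leaves as bromide.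

What would one expect from the structures alone? I go through the forecaster's reasoning first. The forecaster reasoned that the migrating ring would donate electron density toward the nitrogen losing bromide. It reasoned that the ring nitrogen would weaken that donation and put the barrier a little above that of a phenyl ring. The forecaster argued that the anionic charge would help build the carbon-nitrogen double bond as bromide leaves. The forecaster reasoned that the stable double bonds of the isocyanate would replace a weak nitrogen-halogen bond. It argued that the continuum would stabilize the released bromide. It expected a strongly downhill reaction.

Now I need numbers, and numbers need a convention. The level is ωB97M-V/def2-TZVP//B3LYP-D3(BJ)/ma-def2-SVP (with p functions on hydrogen) in a conductor-like polarizable continuum model of water and the energies are given in electronic energy, unless something else is named; a barrier is counted from the reactant at its lowest located minimum; the geometries were optimised in that medium too.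

How high is the climb? The calculation gives a 21.0 kcal/mol barrier in electronic energy above the reactant at its lowest located minimum at ωB97M-V/def2-TZVP//B3LYP-D3(BJ)/ma-def2-SVP (with p functions on hydrogen) in a conductor-like polarizable continuum model of water. On that height, the blind forecast of 27.0 kcal/mol for the barrier in electronic energy above the reactant at its lowest located minimum at ωB97M-V/def2-TZVP//B3LYP-D3(BJ)/ma-def2-SVP (with p functions on hydrogen) in a conductor-like polarizable continuum model of water was 6.0 kcal/mol too high.

I stay on the same saddle point and walk through the other kinds of energy, one at a time. The first stop brings a 19.3 kcal/mol barrier in electronic energy with zero-point energy above the reactant at its lowest located minimum at ωB97M-V/def2-TZVP//B3LYP-D3(BJ)/ma-def2-SVP (with p functions on hydrogen) in a conductor-like polarizable continuum model of water. The second stop is a 19.5 kcal/mol barrier in enthalpy above the reactant at its lowest located minimum at ωB97M-V/def2-TZVP//B3LYP-D3(BJ)/ma-def2-SVP (with p functions on hydrogen) in a conductor-like polarizable continuum model of water. The third stop is a 19.1 kcal/mol barrier in free energy (harmonic, 1 atm) above the reactant at its lowest located minimum at ωB97M-V/def2-TZVP//B3LYP-D3(BJ)/ma-def2-SVP (with p functions on hydrogen) in a conductor-like polarizable continuum model of water.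

Low modes need a word. The treatment after Grimme gives each vibration an entropy between that of a harmonic oscillator and that of a free rotor, closer to the rotor the softer the vibration, while zero-point energy and enthalpy stay harmonic. With that treatment I reach a 19.0 kcal/mol barrier in free energy (low modes after Grimme, 1 atm) above the reactant at its lowest located minimum at ωB97M-V/def2-TZVP//B3LYP-D3(BJ)/ma-def2-SVP (with p functions on hydrogen) in a conductor-like polarizable continuum model of water.

The standard state comes last, and I note a 19.1 kcal/mol barrier in free energy (harmonic, 1 M) above the reactant at its lowest located minimum at ωB97M-V/def2-TZVP//B3LYP-D3(BJ)/ma-def2-SVP (with p functions on hydrogen) in a conductor-like polarizable continuum model of water. Beside it stands a 19.0 kcal/mol barrier in free energy (low modes after Grimme, 1 M) above the reactant at its lowest located minimum at ωB97M-V/def2-TZVP//B3LYP-D3(BJ)/ma-def2-SVP (with p functions on hydrogen) in a conductor-like polarizable continuum model of water.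

I leave the kinds of energy now and turn to the method. With the saddle point and the minima on both sides kept as optimised at B3LYP-D3(BJ)/ma-def2-SVP (with p functions on hydrogen), the barrier in electronic energy above the reactant at its lowest located minimum in a conductor-like polarizable continuum model of water comes to 17.1 kcal/mol at B3LYP-D3(BJ)/ma-def2-SVP (with p functions on hydrogen), 16.1 kcal/mol at B3LYP-D3(BJ)/def2-TZVP, 20.7 kcal/mol at M06-2X/def2-TZVP, 18.6 kcal/mol at PBE0-D3(BJ)/def2-TZVP and 21.0 kcal/mol at ωB97M-V/def2-TZVP.

Where does the step lead? The path ends with a -39.2 kcal/mol reaction energy in electronic energy between the minima at the two ends of the path at ωB97M-V/def2-TZVP//B3LYP-D3(BJ)/ma-def2-SVP (with p functions on hydrogen) in a conductor-like polarizable continuum model of water. I also note a -42.8 kcal/mol reaction energy in electronic energy between the minima at the two ends of the path at B3LYP-D3(BJ)/ma-def2-SVP (with p functions on hydrogen) in a conductor-like polarizable continuum model of water. I finish with a -36.4 kcal/mol reaction energy in electronic energy between the separate, relaxed molecules of the two sides at ωB97M-V/def2-TZVP//B3LYP-D3(BJ)/ma-def2-SVP (with p functions on hydrogen) in a conductor-like polarizable continuum model of water. The blind forecast of -32.0 kcal/mol for the reaction energy in electronic energy between the separate, relaxed molecules of the two sides at ωB97M-V/def2-TZVP//B3LYP-D3(BJ)/ma-def2-SVP (with p functions on hydrogen) in a conductor-like polarizable continuum model of water was 4.4 kcal/mol too high.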